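Groups at the reacting atoms, for my own later use. The nitrile sulfide `COC[C:6]#[N+:3][S-:4]` carries a methoxymethyl group on C6: a methylene joins C6 to an ether oxygen, and that oxygen bears a methyl group. Its atoms run C6, N3, S4, with a formal plus on N3 and a formal minus on S4, and S4 carries nothing else. The alkene `CS[CH:5]=[CH2:7]` has a methylthio group on C5, which also keeps one hydrogen. C7 at the other end is a bare methylene end with two hydrogens. The whole step as drawn: `COC[C:6]#[N+:3][S-:4].CS[CH:5]=[CH2:7]>>COC[C:6]1=[N:3][S:4][CH2:7][C@@H:5]1SC`. The step drawn here, read from left to right, is a 1,3-dipolar cycloaddition of a nitrile sulfide to an alkene.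

Two bonds form. C6-C5 is a new bond, joining the nitrile carbon to the carbon of the alkene that bears the methylthio group. S4-C7 is a new bond, joining the terminal sulfur to the methylene end. Nothing breaks as drawn. C5-C7 drops to a single bond. C6-N3 is drawn triple in the nitrile sulfide and double in the product. N3 and S4 are joined by a single line on each side, and the formal charges on them are gone from the neutral product. Keep the two sulfurs apart: S4 enters the ring, and the sulfur of the methylthio group stays outside it, on C5. The product holds a five-membered ring of S4, N3, C6, C5 and C7. C6 keeps the methoxymethyl group, and C5 is now a stereocentre, drawn with one defined configuration.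

Electronic energies in the gas phase, barriers from the separated molecules; both levels on geometries from B3LYP-D3(BJ)/def2-SVP. The barrier of this step: 4.3 kcal/mol at B3LYP-D3(BJ)/def2-SVP; 9.4 kcal/mol at ωB97M-V/def2-TZVP; the move, +5.1 kcal/mol. For that change the class's median is +5.1 kcal/mol over 453 steps computed alike; eight of ten lie between +4.1 kcal/mol and +6.2 kcal/mol; this step lies inside that span. Add the class's median to a barrier at B3LYP-D3(BJ)/def2-SVP: in eight of ten or more of these steps the sum lay within 1.1 kcal/mol of the barrier at ωB97M-V/def2-TZVP; on a next step of the class allow for as much. For this step too the sum came within the allowance: 9.4 kcal/mol, 0.0 kcal/mol from its barrier at ωB97M-V/def2-TZVP.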